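The forecaster's first thought on seeing `C(=O)(/[CH:3]=[CH:9]/c1ncccc1)c1ccc2ccccc2c1.[CH:8]1=[CH:2][CH:1]=[CH:7]C1.c1(C(F)(F)F)cc(C(F)(F)F)cc(c1)NC(=S)Nc1cc(cc(C(F)(F)F)c1)C(F)(F)F>>c1nc([C@@H:9]2[C@H:3]([C@H:7]3[CH:1]=[CH:2][C@@H:8]2C3)C(c2ccc3ccccc3c2)=O)ccc1.c1(cc(C(F)(F)F)cc(NC(Nc2cc(C(F)(F)F)cc(c2)C(F)(F)F)=S)c1)C(F)(F)F` was that the diaryl thiourea should stay intact and hold the carbonyl oxygen, lowering the acceptor orbital of the alkene. The forecaster was shown the drawings, the changing bonds, the method and the questions, but no number.

What do the drawn structures settle? Read left to right, the step is a Diels-Alder reaction of an unsaturated carbonyl compound with a thiourea beside it. C3 carries the carbonyl group and C9 carries the pyridine ring, while C7 and C8 are the outer carbons of the cyclopentadiene. C9-C8 and C3-C7 form. C3-C9, C8-C2 and C1-C7 drop to single bonds, and C2-C1 becomes double. The diaryl thiourea is the same on both sides of the arrow.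

Which new bond should be the shorter at the saddle point? The forecaster reasoned that the ketone would pull harder on the alkene than the pyridine ring. It expected the largest acceptor coefficient on C9. The forecaster argued that the pyridine ring would moderate this polarisation and leave its sense unreversed. Binding at the carbonyl oxygen should add to the imbalance. The forecaster therefore expected a short C9-C8 and a distinctly longer C3-C7, and it guessed a length for each.

What should the barrier be? The forecaster judged cyclopentadiene a reactive, pre-organised partner, and it thought the thiourea should help. Against that, it reasoned that the alkene was disubstituted and that conjugation would be sacrificed at the transition state. The forecaster also reasoned that counting from the bound partners should give a higher figure than counting from separated ones. Weighing these effects, it concluded on a single figure.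

Counting starts at the starting minimum, with gas-phase electronic energy; in that minimum the molecules lie together as one complex. OrbMol v2 (a neural network potential) gave the energies and geometries. The potential imitates ωB97M-V with def2-TZVPD. Geometries and energies both include a correction from a small network taught on related steps at the potential's target DFT level.

How high is the step? The calculation finds a barrier that comes to 15.5 kcal/mol. The blind guess of 15.0 kcal/mol for the barrier lay 0.5 kcal/mol too low. Beside the barrier stands a -20.6 kcal/mol reaction energy from start to end of the path, where the products remain together as one complex. The barrier counts from one arrangement and conformer of the partners, and a lower one is not ruled out.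

How far have the bonds changed at the saddle point? The Wiberg bond orders were taken from GFN2-xTB. The cyclopentadiene carbons show a bond order of 1.40 for C8-C2 at the transition state, a bond order of 1.40 for C2-C1 and a bond order of 1.51 for C1-C7. The alkene of the substrate has a bond order of 1.38 for C3-C9. The two new contacts carry a bond order of 0.40 for C9-C8 and a bond order of 0.20 for C3-C7.

Now the lengths, with C9-C8 taken up here. Its reference is C9-C8 measuring 1.57 Å at the end of the path. The computed structure shows C9-C8 of length 2.05 Å at the transition state, and the forecast of 2.10 Å for C9-C8 was 0.05 Å too long.

C3-C7 is the remaining question. For this bond the computed reference is C3-C7 measuring 1.58 Å in the path's last minimum. The calculation places C3-C7 measuring 2.42 Å at the saddle point, and the forecast of 2.55 Å for C3-C7 ended up 0.13 Å too long. The drawing leaves out a hydrogen bond from a hydrogen on nitrogen of the diaryl thiourea to a carbonyl oxygen, present at all three points. The carbonyl group on the alkene lies under the diene (endo), and the other approach is not told here.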